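Notes to self. Bonds to make and break: in `N#Cc1cccc([C:2]#[N+:8][CH-:5][C:3](C#N)=[CH2:9])c1>>N#Cc1cccc([C:2]2=[N:8][CH:5]=[C:3](C#N)[CH2:9]2)c1` C2-C9 has to form, and it is the one new bond. C3-C9 drops to a single bond and C5-C3 rises to a double bond. C2-N8 is drawn triple on the left and double on the right. No bond breaks as drawn. The chain C2, N8, C5, C3, C9 joins its two ends, so a ring closes. The new ring in the product has five members. In the reactant, N8 bears a formal plus charge and C5 a formal minus charge. The product carries no formal charges. C2 bears the aryl ring with its cyano group, and C3 bears a second cyano group and the methylene end C9.

The step drawn here, read from left to right, is a 1,5-electrocyclisation of a C-vinyl nitrile ylide.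

What is open: how high is the saddle point on the way to the ring? And how far does that number move with the kind of energy quoted? For the numbers below, here the level is ωB97M-V/def2-TZVP//B3LYP-D3(BJ)/def2-SVP in the gas phase, energies are told in electronic energy and a barrier is measured from the reactant at its lowest located minimum, save where something else is named. Closing the ring costs an 8.7 kcal/mol barrier in electronic energy above the reactant at its lowest located minimum at ωB97M-V/def2-TZVP//B3LYP-D3(BJ)/def2-SVP in the gas phase.

Now up the ladder of energy kinds, one rung at a time. Zero-point energy is the opening rung. Here the step has an 8.6 kcal/mol barrier in electronic energy with zero-point energy above the reactant at its lowest located minimum at ωB97M-V/def2-TZVP//B3LYP-D3(BJ)/def2-SVP in the gas phase. At B3LYP-D3(BJ)/def2-SVP in the gas phase, electronic energy with zero-point energy in place of electronic energy moves the barrier, counted from the reactant at its lowest located minimum, by 0.1 kcal/mol: the two values count as about the same.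

Enthalpy is the next rung. The enthalpy of activation is the enthalpy difference between the saddle point and the reactant, which puts the thermal terms on top of the zero-point correction. The step shows a 7.9 kcal/mol barrier in enthalpy above the reactant at its lowest located minimum at ωB97M-V/def2-TZVP//B3LYP-D3(BJ)/def2-SVP in the gas phase. At B3LYP-D3(BJ)/def2-SVP in the gas phase, enthalpy in place of electronic energy moves the barrier, counted from the reactant at its lowest located minimum, by 0.8 kcal/mol: the two values count as about the same.

Free energy comes next, with every mode treated as harmonic. This rung gives a 9.8 kcal/mol barrier in free energy (harmonic, 1 atm) above the reactant at its lowest located minimum at ωB97M-V/def2-TZVP//B3LYP-D3(BJ)/def2-SVP in the gas phase. At B3LYP-D3(BJ)/def2-SVP in the gas phase, free energy (harmonic, 1 atm) in place of electronic energy raises the barrier, counted from the reactant at its lowest located minimum, by 1.1 kcal/mol.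

How much hangs on the low modes? Their separate treatment gives a 9.3 kcal/mol barrier in free energy (low modes after Grimme, 1 atm) above the reactant at its lowest located minimum at ωB97M-V/def2-TZVP//B3LYP-D3(BJ)/def2-SVP in the gas phase. At B3LYP-D3(BJ)/def2-SVP in the gas phase, free energy (low modes after Grimme, 1 atm) in place of electronic energy moves the barrier, counted from the reactant at its lowest located minimum, by 0.6 kcal/mol: the two values count as about the same.

The standard state is the final rung. The two treatments of the modes give a 9.8 kcal/mol barrier in free energy (harmonic, 1 M) above the reactant at its lowest located minimum at ωB97M-V/def2-TZVP//B3LYP-D3(BJ)/def2-SVP in the gas phase and a 9.3 kcal/mol barrier in free energy (low modes after Grimme, 1 M) above the reactant at its lowest located minimum at ωB97M-V/def2-TZVP//B3LYP-D3(BJ)/def2-SVP in the gas phase.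

Where does the step lead? The ring closure shows a -46.8 kcal/mol reaction energy in electronic energy between the minima at the two ends of the path at B3LYP-D3(BJ)/def2-SVP in the gas phase. The step has a -53.7 kcal/mol reaction energy in electronic energy between the minima at the two ends of the path at ωB97M-V/def2-TZVP//B3LYP-D3(BJ)/def2-SVP in the gas phase.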